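`c12c(OC)cc[c:6]([C:1]([NH:3][c:7]3[c:2](cncc3C)C)=[O:5])c1ccc(n2)C(F)(F)F`

Around C1-N3 the neighbours are these: on C1 sit the carbonyl oxygen O5 and the quinoline carbon C6, and on N3 sit H3 and the pyridine carbon C7. Here is the whole thing: `c12c(OC)cc[c:6]([C:1]([NH:3][c:7]3[c:2](cncc3C)C)=[O:5])c1ccc(n2)C(F)(F)F`. C7 is flanked by ring carbons that each bear a methyl group, C2 being one of them, and the pyridine nitrogen lies opposite C7. C6 has ring neighbours on both sides, one of them a fusion carbon of the quinoline. That ring carries a methoxy group, and the other quinoline ring carries a trifluoromethyl group next to its nitrogen.

No bond forms or breaks: this is a rotation around the bond from carbon to nitrogen of an N-aryl amide. Both ends of the turn are drawn alike, and only the arrangement differs. The coordinates and energies were obtained with the neural network potential OrbMol v2.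

Now for what the drawing leaves open. Which neighbour of N3 faces O5 at each end of the turn? Where do C7 and H3 sit at the top of the path? Does C1-N3 stretch there, and does C1-O5 change? Does N3 pucker on the way? Do the ring groups stay still while the amide turns? What does the trip cost, and do the ends sit level?

Start with the sides. The side of O5 is held by C7 in the first minimum and by H3 in the second minimum. The dihedral angle O5-C1-N3-H3 moves from about 160° through 58° in the transition structure to about 10°. The dihedral angle O5-C1-N3-C7 reads -69° in the transition state, against about 0° in the first minimum and about -170° in the second minimum. At the transition state C7 and H3 straddle the carbonyl plane and lean toward O5. The potential was fitted to ωB97M-V/def2-TZVPD.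

Now for the bond lengths. In the first minimum C1-N3 is 1.38 Å, at the saddle point 1.45 Å, in the second minimum 1.38 Å. At the saddle point C1-O5 reads 1.21 Å; it is 1.22 Å in the first minimum and 1.22 Å in the second minimum. Next comes the geometry at the nitrogen. The total of the bond angles around N3 is 357° in the first minimum, about 340° at the saddle point and 360° in the second minimum. Then the rings. A turn about C6-C1 comes with the motion. The group joined through N3-C7 turns as well. The tilt about N3-C7, counted from flat, moves from about 60° through about 40° at the saddle to about 55°.

Last, the energies. The zero is the first minimum, in gas-phase electronic energy, if nothing else is said. The turn has to pass a barrier of 12.5 kcal/mol in electronic energy. A single starting conformer lies behind the barrier. Thermal treatment gives 13.0 kcal/mol as the free energy of activation at 298 K (low modes after Grimme). The end lies at 0.6 kcal/mol in electronic energy against the start, which counts as level. In free energy at 298 K, end minus start is 0.6 kcal/mol. Only one of the two paths over the top was followed.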